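`CCC[c:13]1[cH:5][cH:1][c:4]([O:9][CH2:11][CH:6]=[CH2:2])[cH:10][cH:12]1`

What is "the barrier" of this step, when one saddle point can be quoted as several numbers?

Start with the drawing. Oxygen O9 sits on ring carbon C4 and carries the chain C11, C6, C2, with its double bond between C6 and C2. Next to C4 stands the ring carbon C1, which bears a hydrogen, and across the ring from C4 stands C13 with the propyl group. The step as drawn is `CCC[c:13]1[cH:5][cH:1][c:4]([O:9][CH2:11][CH:6]=[CH2:2])[cH:10][cH:12]1>>CCC[C:13]1=[CH:5][C@@H:1]([CH2:2][CH:6]=[CH2:11])[C:4](=[O:9])[CH:10]=[CH:12]1`. The step drawn here, read from left to right, is a Claisen-type [3,3]-sigmatropic rearrangement of an allyl vinyl or allyl aryl ether, sulfide or amine.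

C1-C2 forms and O9-C11 breaks. C4-O9 rises to a double bond, C11-C6 rises to a double bond, and C6-C2 drops to a single bond. At the transition state six atoms form a ring, in the chair shape.

The forecaster reasoned that the ring must give up its benzene stabilisation at the transition state, and it expected that cost to fix the height of the barrier. The forecaster thought the propyl group was remote from C1 and expected only a mild lowering from it. The forecaster reasoned that the new carbonyl double bond would bring a large gain, and it thought the lost ring stabilisation would cost dearly. The forecaster concluded that the product would be more stable than the ether.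

Now to the count. Here the level is ωB97M-V/def2-TZVP//B3LYP-D3(BJ)/def2-SVP in the gas phase, energies are told in electronic energy and a barrier is measured from the reactant at its lowest located minimum, save where something else is named. The calculation arrives at a barrier that comes to 39.7 kcal/mol in electronic energy above the reactant at its lowest located minimum at ωB97M-V/def2-TZVP//B3LYP-D3(BJ)/def2-SVP in the gas phase. The blind forecast of 33.0 kcal/mol for the barrier in electronic energy above the reactant at its lowest located minimum at ωB97M-V/def2-TZVP//B3LYP-D3(BJ)/def2-SVP in the gas phase came out 6.7 kcal/mol too low.

Let us go through the kinds of energy, one at a time. Zero-point energy brings a barrier that comes to 38.4 kcal/mol in electronic energy with zero-point energy above the reactant at its lowest located minimum at ωB97M-V/def2-TZVP//B3LYP-D3(BJ)/def2-SVP in the gas phase. Enthalpy gives a barrier that comes to 38.0 kcal/mol in enthalpy above the reactant at its lowest located minimum at ωB97M-V/def2-TZVP//B3LYP-D3(BJ)/def2-SVP in the gas phase.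

The free energy of activation is the gap in free energy between the transition state and the reactant, at a given temperature and standard state. The harmonic treatment yields a barrier that comes to 39.8 kcal/mol in free energy (harmonic, 1 atm) above the reactant at its lowest located minimum at ωB97M-V/def2-TZVP//B3LYP-D3(BJ)/def2-SVP in the gas phase. The treatment of low modes brings a barrier that comes to 39.2 kcal/mol in free energy (low modes after Grimme, 1 atm) above the reactant at its lowest located minimum at ωB97M-V/def2-TZVP//B3LYP-D3(BJ)/def2-SVP in the gas phase. Turning to the standard state, the harmonic count stands as a barrier that comes to 39.8 kcal/mol in free energy (harmonic, 1 M) above the reactant at its lowest located minimum at ωB97M-V/def2-TZVP//B3LYP-D3(BJ)/def2-SVP in the gas phase. With the Grimme treatment, the same standard state carries a barrier that comes to 39.2 kcal/mol in free energy (low modes after Grimme, 1 M) above the reactant at its lowest located minimum at ωB97M-V/def2-TZVP//B3LYP-D3(BJ)/def2-SVP in the gas phase.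

What about the starting point? The count can also begin at the path's own first minimum, and that choice yields a barrier that comes to 39.2 kcal/mol in electronic energy above the minimum at the reactant end of the path at ωB97M-V/def2-TZVP//B3LYP-D3(BJ)/def2-SVP in the gas phase.

Where does the step lead? The calculation reports a 7.7 kcal/mol reaction energy in electronic energy between the reactant and the product, each at its lowest located minimum at ωB97M-V/def2-TZVP//B3LYP-D3(BJ)/def2-SVP in the gas phase. The blind forecast of -4.0 kcal/mol for the reaction energy in electronic energy between the reactant and the product, each at its lowest located minimum at ωB97M-V/def2-TZVP//B3LYP-D3(BJ)/def2-SVP in the gas phase came out 11.7 kcal/mol too low. The path itself has a 9.5 kcal/mol reaction energy in electronic energy between the minima at the two ends of the path at ωB97M-V/def2-TZVP//B3LYP-D3(BJ)/def2-SVP in the gas phase. The geometry level has an 11.2 kcal/mol reaction energy in electronic energy between the minima at the two ends of the path at B3LYP-D3(BJ)/def2-SVP in the gas phase.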